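Start with what the forecaster could see: the structures and the bonds that change. What it could not see was any number from the calculation. You get the same view now: `C(C(C)C)n1c(=O)c(C(C)C)[c:8]([O-:7])c2cc(ccc21)C(C)C.[Br:1][CH2:9]c1ccc(cc1)F>>CC(C)c1ccc2n(CC(C)C)c(=O)c(C(C)C)[c:8](c2c1)[O:7][CH2:9]c1ccc(cc1)F.[Br-:1]`. Call the anion on the left the substrate and its partner the fluorobenzyl bromide. The negative charge sits on O7, which is bonded to C8. C9 is the methylene carbon of the fluorobenzyl bromide and carries Br1. On the right, O7 is bonded to C9 and Br1 stands alone as bromide, so O7-C9 forms and C9-Br1 breaks. As drawn, the step is a halide displacement at carbon by an aryloxide.

What would you weigh, looking at this? The forecaster reasoned that the charge on O7 would be spread through the rings and would weaken the nucleophile. The forecaster thought that the isopropyl group beside O7 would hinder the approach of the benzyl group. Both effects were expected to raise the barrier. The forecaster judged the benzylic carbon a good substitution centre and bromide a good leaving group. The forecaster concluded that these two points would offset part of that rise. And the lengths? The forecaster expected a clearly exothermic step. The forecaster reasoned that the transition state should then be early to central. C9-Br1 was expected to be stretched from its normal length, and O7-C9 was expected to be long, beyond a finished ether bond.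

Now to the numbers. The source of both geometries and energies is OrbMol v2, which is a neural network potential. Barriers start from the two partners' complex, in gas-phase electronic energy, unless said otherwise.

How high is the climb? The computation finds a barrier of 16.7 kcal/mol. The blind guess of 12.0 kcal/mol for the barrier lay 4.7 kcal/mol too low. A single starting conformer stands behind the barrier.

What does the saddle point look like? Around C9 you find O7-C9-Br1 at 162° at the saddle point. GFN2-xTB supplied charges and Wiberg bond orders. You have a bond order of 0.29 for O7-C9 in the transition state against a bond order of 0.46 for C9-Br1. The carbon-oxygen bond inside the substrate comes in with a bond order of 1.34 for C8-O7. And the charge? The substrate has given up charge at the saddle point, and the fluorobenzyl bromide has taken up charge at the transition state.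

Take C9-Br1 next. You find C9-Br1 at 1.98 Å at the reactant end, next to a C9-Br1 distance of 2.49 Å in the transition state. The guess of 2.40 Å for C9-Br1 lay 0.09 Å too short.

What about O7-C9? The calculation sets an O7-C9 distance of 1.45 Å at the path's end beside O7-C9 at 2.07 Å at the saddle point. The guess of 2.05 Å for O7-C9 came out 0.02 Å too short. The potential was fitted to ωB97M-V with def2-TZVPD.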